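In `COC(OC)[C@@H:7]1[CH:3]=[CH:4][CH2:1][CH:5]=[CH:10]1>>COC(OC)[c:7]1[cH:3][cH:4][cH:1][cH:5][cH:10]1.[H][H]`, H7-H1 has to be made and H7-C7 and C1-H1 have to be broken: how high is the barrier of this step, and what allowance does a next step of its class need? As drawn, from left to right, this step is a loss of dihydrogen from a cyclohexa-1,4-diene to an arene. The reactant `COC(OC)[CH:7]1[CH:3]=[CH:4][CH2:1][CH:5]=[CH:10]1` is a six-membered carbon ring with two saturated carbons, C7 and C1, each flanked by ring double bonds. C7 carries H7 and a dimethoxymethyl group, whose central carbon holds two methoxy oxygens and one hydrogen. C1 is a methylene carbon carrying H1 and a second hydrogen. C3 and C4 share one double bond, with C3 joined to C7 and C4 joined to C1; C5 and C10 share the other, with C10 joined to C7 and C5 joined to C1. The ring bonds C7-C3, C7-C10, C4-C1 and C1-C5, single as drawn in the reactant, gain double-bond character. The products are dihydrogen `[H][H]` and `COC(OC)[c:7]1[cH:3][cH:4][cH:1][cH:5][cH:10]1`, a benzene ring in which C7 bears the dimethoxymethyl group as its one substituent and C1 bears its one remaining hydrogen. Counted from the reactant at its lowest located minimum: electronic energies, gas phase, geometries from B3LYP-D3(BJ)/def2-SVP throughout. This step's barrier reads 46.1 kcal/mol at B3LYP-D3(BJ)/def2-SVP and 46.7 kcal/mol at B3LYP-D3(BJ)/def2-TZVP, a move by +0.6 kcal/mol. For that change the class's median is +0.4 kcal/mol over 100 steps computed alike; eight of ten lie between +0.2 kcal/mol and +0.6 kcal/mol; this step lies at the upper edge of that span. The barrier at B3LYP-D3(BJ)/def2-TZVP of a next step computed alike is estimated by its barrier at B3LYP-D3(BJ)/def2-SVP with the class's median added, give or take 0.2 kcal/mol: of the steps counted, eight of ten or more bear that out. With nothing added this step's barriers at B3LYP-D3(BJ)/def2-SVP and at B3LYP-D3(BJ)/def2-TZVP lie 0.6 kcal/mol apart; adding the median gives 46.5 kcal/mol and leaves 0.2 kcal/mol: within the allowance. This step is itself among the 100 steps counted.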